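`Br[C:6]([CH:8]=[CH2:3])=[CH2:4].CO/[CH:1]=[CH:9]/[N+](=O)[O-]`

Two new bonds have to be made here: C3-C1 forms, and C4-C9 forms. No bond has to be broken outright, yet three drawn double bonds give way: C3-C8 drops to a single bond, C6-C4 drops to a single bond, and C1-C9 drops to a single bond. In the same step, C8-C6 rises to a double bond. The whole change is drawn as `Br[C:6]([CH:8]=[CH2:3])=[CH2:4].CO/[CH:1]=[CH:9]/[N+](=O)[O-]>>CO[C@@H:1]1[CH2:3][CH:8]=[C:6](Br)[CH2:4][C@H:9]1[N+](=O)[O-]`.

The four-carbon partner is the diene `C=CC(=C)Br`, labelled `Br[C:6]([CH:8]=[CH2:3])=[CH2:4]`. Its two end carbons, C3 and C4, are both methylene ends. Of its two inner carbons, C8 carries a hydrogen and C6 carries the bromine, which places the bromine right next to the reacting carbon C4 and one atom further from C3.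

The two-carbon partner is the alkene `CO/C=C/[N+](=O)[O-]`, labelled `CO/[CH:1]=[CH:9]/[N+](=O)[O-]`, with an (E) double bond. Each of its carbons carries one hydrogen and one group: C1 bears the methoxy group, attached through oxygen, and C9 bears the nitro group, attached through nitrogen. The methoxy carbon C1 therefore meets the methylene end C3, and the nitro carbon C9 meets the methylene end C4, the one beside the carbon with the bromine.

The path in question is endo, and at its transition state C1, C3, C4, C6, C8 and C9 form a ring of six reacting atoms.

The product is `CO[C@@H:1]1[CH2:3][CH:8]=[C:6](Br)[CH2:4][C@H:9]1[N+](=O)[O-]`, a six-membered carbocycle with one ring alkene. Going round the ring, the atoms run C1, C3, C8, C6, C4, C9. C3 and C4 are now ring methylene carbons. The bromine stays on C6, an alkene carbon whose partner C8 keeps its hydrogen. The methoxy group stays on C1 and the nitro group on C9, on neighbouring ring atoms, and both of these carbons are stereocentres in the drawn product. C4 stands between the carbon with the nitro group and the carbon with the bromine.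

This reaction's class has a card, which rests on 49 reactions of our own computing; each is, as drawn, a Diels-Alder reaction, and has a path that joins its two ends; all of them are computed here along the path that puts the dienophile's carbonyl, cyano or nitro group endo (under the diene, towards its two inner carbons) and places the carbon that bears it 1,3 to the diene's substituted carbon on the new ring, and pair a 2-substituted open-chain diene with an (E)-1,2-disubstituted alkene. A barrier counts from the separated molecules; all energies are electronic, at ωB97M-V/def2-TZVP//B3LYP-D3(BJ)/def2-SVP in the gas phase. The card's barriers have a median of 19.3 kcal/mol; eight of ten lie between 15.5 kcal/mol and 25.4 kcal/mol. How far such an estimate carries, the members show: left out in turn and given the median of the others, they are missed by 3.1 kcal/mol on the mean; for 37% of them the estimate lies within two kcal/mol. Left out in its turn, this reaction is given 19.3 kcal/mol. Calculated, the barrier is 24.2 kcal/mol. Against the card's middle eight tenths this barrier lies inside the span. The estimate missed by 4.9 kcal/mol, too low; that is larger than the card's mean error of 3.1 kcal/mol. At the saddle point, for C3-C1 the card's middle eight tenths run from 2.07 Å to 2.22 Å, the card's estimate is 2.15 Å, the calculated length 2.16 Å; for C4-C9 the card's middle eight tenths run from 2.24 Å to 2.47 Å, the card's estimate is 2.33 Å, the calculated length 2.24 Å. The saddle point is early, judged by how far the bond changes have come.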